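The bonds to be broken and made are named by the atom labels in the reaction as drawn: `COc1cccc([C@H:2]2[CH:3]=[CH:7][CH2:6][N:8]=[N:9]2)c1>>COc1cccc(/[CH:2]=[CH:3]\[CH:7]=[CH2:6])c1.[N:8]#[N:9]`. The step drawn here, read from left to right, is a retro-Diels-Alder loss of dinitrogen from a 3,6-dihydropyridazine to a diene. C2-N9 and C6-N8 break, and N8 and N9 leave the carbon skeleton as a unit. The left side holds a single molecule, a six-membered ring of four carbon and two nitrogen atoms. The ring runs from C2 through C3, C7, C6, N8 and N9 back to C2, with one double bond at C3-C7 and another at N8-N9. The right side holds two molecules. One is dinitrogen, in which N8-N9 rises to a triple bond. The other is an open chain of the four carbon atoms C2, C3, C7 and C6, in which C2-C3 rises to a double bond, C7-C6 rises to a double bond and C3-C7 drops to a single bond. No pair of atoms unbonded on the left side is bonded on the right. C2, a stereocentre as drawn, carries a hydrogen and a meta-methoxyphenyl group, and on the right side it is an alkene carbon with the stereocentre gone. C6 is a methylene carbon and stands as the terminal methylene of the diene. The C2-C3 double bond is drawn Z, with the aryl ring and C7 on the same side. Energies, geometries and harmonic frequencies alike come from B3LYP-D3(BJ)/def2-SVP, gas phase; throughout this class one molecule becomes two; both reaction energies are taken between the separate, relaxed molecules of the two sides, the reactant side's energy being taken off the product side's. For this step the calculation gives a reaction energy of -34.7 kcal/mol in electronic energy and of -38.6 kcal/mol with zero-point energy: its correction is -3.9 kcal/mol. The correction is a change in zero-point energy, the energy that every vibration keeps even at absolute zero: one molecule ends as two, so some vibrations have turned into free motion, and the product side holds less zero-point energy. Across all classes, over 8,144 computed steps in which one molecule becomes two (none larger than 24 non-hydrogen atoms), the corrections have their median at -3.8 kcal/mol; -5.0 kcal/mol to -2.4 kcal/mol holds four in five; for any such step of a class not counted here: take 3.8 kcal/mol off its electronic reaction energy; margin 1.4 kcal/mol. Set apart as this class, 345 counted steps show a median correction of -4.0 kcal/mol, with -4.3 kcal/mol to -3.7 kcal/mol for four in five; the step told here stands inside that range. To estimate the reaction energy with zero-point energy of a further step of this class, take 4.0 kcal/mol off its electronic reaction energy and allow 0.3 kcal/mol, as far as that range reaches from the median; such a margin covers the correction alone and says nothing of how accurate either reaction energy is. Worked on this step, the rule by the count of molecules gives -38.5 kcal/mol; computed: -38.6 kcal/mol; 0.1 kcal/mol apart, inside the count's margin of 1.4 kcal/mol. With the class known, -34.7 kcal/mol less 4.0 kcal/mol comes to -38.7 kcal/mol, which leaves 0.1 kcal/mol to the computed -38.6 kcal/mol, inside the class's margin of 0.3 kcal/mol; the two estimates are equally close.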